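The forecaster could see the structures and the list of bonds that change. It could see no length, no energy and no charge. So the place to begin is the drawing itself, and the question of what it fixes.

The step runs `O=[c:3]1[o:4][n:9][c:2](-[c:5]2ccc(F)nc2)[o:8]1>>O=[C:3]=[O:4].Fc1cc[c:5]([N:9]=[C:2]=[O:8])cn1`. As drawn, from left to right, this step is a loss of carbon dioxide from a dioxazolone to an isocyanate (the Lossen type). The reactant holds a five-membered ring of C3, O4, N9, C2 and O8. C3 carries an outer oxygen, and C2 carries a fluoropyridyl ring through C5. Three bonds break and one forms: N9-O4, C3-O8 and C5-C2 break, and C5-N9 is the new bond. C3 leaves with O4 and its outer oxygen as carbon dioxide, and C5 ends up on N9, with C2 joined to N9 and O8 in the isocyanate. The drawing fixes that much and stops there. It says nothing on how far each change has gone at the saddle point, or on what the passage costs.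

The forecaster reasoned that N9-O4 was the weakest link of the ring, a single bond between two electronegative atoms. It expected that bond to be the furthest along of the four at the transition state, stretched past a normal bond yet still present. The forecaster judged that acyl character would strengthen C3-O8, and it expected this bond to lag with a smaller stretch. The forecaster thought that the shift of C5 from C2 to N9 would be the least advanced change. The forecaster concluded that this spread would place the transition state in the centre, neither early nor late. For the height of the climb, the forecaster reasoned that the fluoropyridyl ring would be a poor migrating group. It also reasoned that several bonds would have to reorganise at once, and it expected that demand to weigh against the drive from losing carbon dioxide.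

Each of these claims has to be taken up singly. What needs knowing about the weak ring bond is its stretch. The calculation takes N9-O4 from N9-O4 at 1.40 Å at the reactant end of the path to N9-O4 at 1.92 Å at the transition state. The forecast of 1.95 Å for N9-O4 is 0.03 Å longer than the calculated value and counts as a hit.

The next ring bond faces the same test. The optimised structure has C3-O8 at 1.39 Å at the reactant end of the path, and then C3-O8 at 2.18 Å at the transition state. The forecast of 1.70 Å for C3-O8 is 0.48 Å shorter than the calculated value.

And the carbon that has to move? Its old bond shows C5-C2 at 1.46 Å at the reactant end of the path, and then C5-C2 at 1.52 Å at the transition state. Its new bond shows C5-N9 at 2.16 Å, and then C5-N9 at 1.39 Å at the product end of the path.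

Is this structure a genuine saddle point, and which atoms move in its crossing? It has a single imaginary frequency of 387i cm-1. Of the stretching of the four forming and breaking bonds in the imaginary mode, N9-O4 makes up 44%, and of the stretching of the four forming and breaking bonds in the imaginary mode, C3-O8 makes up 36%. Of the stretching of the four forming and breaking bonds in the imaginary mode, C5-N9 makes up 19%, and of the stretching of the four forming and breaking bonds in the imaginary mode, C5-C2 makes up 1%.

Now the cost. What follows is free energy (low modes after Grimme, 1 M) at ωB97M-V/def2-TZVP on geometries from B3LYP-D3(BJ)/def2-SVP in the gas phase wherever nothing else is named, with each barrier counted from the reactant at its lowest located minimum. Between the two ends of the step the calculation places a -50.2 kcal/mol reaction energy in free energy (low modes after Grimme, 1 M) between the separate, relaxed molecules of the two sides at ωB97M-V/def2-TZVP//B3LYP-D3(BJ)/def2-SVP in the gas phase. Can a surrounding medium move the barrier? Going from the gas phase to the SMD (solvation model based on density) continuum model of acetonitrile at B3LYP-D3(BJ)/def2-SVP, in electronic energy, moves the barrier, counted from the reactant at its lowest located minimum, by 0.0 kcal/mol, which counts as about the same. Going from the gas phase to the SMD (solvation model based on density) continuum model of toluene at B3LYP-D3(BJ)/def2-SVP, in electronic energy, moves the barrier, counted from the reactant at its lowest located minimum, by 0.1 kcal/mol, which counts as about the same. How much hangs on the choice of method? With the saddle point and the minima on both sides kept as optimised at B3LYP-D3(BJ)/def2-SVP, the barrier in free energy (low modes after Grimme, 1 M) above the reactant at its lowest located minimum in the gas phase comes to 37.9 kcal/mol at B3LYP-D3(BJ)/def2-SVP, 37.3 kcal/mol at B3LYP/6-31G(d), 33.6 kcal/mol at B3LYP-D3(BJ)/def2-TZVP, 45.1 kcal/mol at M06-2X/def2-TZVP and 40.4 kcal/mol at ωB97M-V/def2-TZVP. The blind forecast of 36.0 kcal/mol for the barrier in free energy (low modes after Grimme, 1 M) above the reactant at its lowest located minimum at ωB97M-V/def2-TZVP//B3LYP-D3(BJ)/def2-SVP in the gas phase lies 4.4 kcal/mol under the calculated value.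

That leaves the look of the transition state, and for this a measure of bonding is needed. By bond order is meant the Wiberg bond order in the IAO basis, by charge the IAO charge, at B3LYP-D3(BJ)/def2-SVP. What happens to the charge on the two oxygens of the ring? O8 goes from -0.30 e on O8 at the reactant end of the path to -0.47 e on O8 at the transition state, and O4 goes from -0.21 e on O4 at the reactant end of the path to -0.29 e on O4 at the transition state.

What remains of the bonds that break? The bond order of N9-O4 at the transition state, 0.36, is larger than that of C3-O8, 0.17, and the bond order of N9-O4 at the transition state, 0.36, is smaller than that of C5-C2, 0.86. The two bonds of the departing and remaining fragments show a C2-O8 bond order of 1.52 at the transition state and an O4-C3 bond order of 1.68.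

How far has each change come? N9-O4 stands at 64% of its change in bond order, and C3-O8 stands at 82% of its change in bond order. The forecast that N9-O4 would be the furthest along at the transition state, with C3-O8 lagging, does not hold. At the migrating carbon, C5-C2 stands at 20% of its change in bond order, and C5-N9 stands at 14% of its change in bond order. The four forming and breaking bonds have made 45% of their change in bond order on average, with a synchronicity of 0.58 at the transition state. As for the sequence, along the path N9-O4 changes before C5-C2, and along the path C5-C2 lags behind C3-O8. The path has a single stage. The blind forecast that the transition state would be central holds: the transition state is central.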